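Begin where nothing has yet changed. One partner is `COC(=O)[C:7](C#N)=[N+:8]=[N-:4]`: C7 carries a methyl ester group and a cyano group, and it is drawn with a double bond to N8, which bears a formal positive charge and is drawn with a double bond to the terminal N4, which bears the formal negative charge. The other partner is `Cl[C:1]#[CH:6]`, a triple bond between C1, which holds the chlorine, and C6, which holds the hydrogen. The product is `COC(=O)[C@@:7]1(C#N)[N:8]=[N:4][C:1](Cl)=[CH:6]1`, a ring of five atoms.

What has to happen is read off these drawings. C7-C6 forms and N4-C1 forms. C7-N8 drops to a single bond. C6-C1, drawn triple in the alkyne, is drawn double in the product. The reacting atoms C7, N8, N4, C1 and C6 make up a ring of five atoms at the transition state, and there the ester carbonyl group is given as s-trans to the reacting C7-N8 double bond.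

The drawings leave several things open. How long are the two new bonds at the top of the path? Where in the course of the bond changes does that top lie? How high is it? And where does the path end in energy?

None of these can be asked without saying what is being counted. For the bond measures, the charges are IAO charges and the bond orders are of Wiberg's kind, in the IAO basis. For the energies, unless something else is named, an energy here is an electronic energy at B3LYP-D3(BJ)/def2-SVP in the gas phase, and a barrier is counted from the complex of the two partners.

Now the saddle point. What there is to look at in the molecule is the pair of gaps that close the ring, one at the carbon end of the diazo unit and one at its nitrogen end: 33% into the stretch of the path in which the bonds change, the electronic energy at B3LYP-D3(BJ)/def2-SVP in the gas phase stands at 23.4 kcal/mol above the complex of the two partners; C7-C6 is 2.25 Å long (bond order 0.29), N4-C1 is 2.21 Å long (0.29). For the verdict on that position, judged by how far the bond changes have come, the transition state is early.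

A sceptic asks next whether the path hides a halt somewhere between the closing of one gap and the closing of the other. In the calculation, along the path the bonds change in one stage.

How high is the climb, then? The path's own top corresponds to a barrier in electronic energy above the complex of the two partners at B3LYP-D3(BJ)/def2-SVP in the gas phase that comes to 23.4 kcal/mol. One number from one method deserves a check on the same geometry, and the second method returns a barrier in electronic energy above the complex of the two partners at ωB97M-V/def2-TZVP//B3LYP-D3(BJ)/def2-SVP in the gas phase that comes to 25.9 kcal/mol.

What remains is the product end. There the thing to inspect is whether the two contacts have become ordinary ring bonds, and where the energy stands against the starting complex: 100% into the stretch of the path in which the bonds change, the electronic energy at B3LYP-D3(BJ)/def2-SVP in the gas phase stands at 29.6 kcal/mol below the complex of the two partners; C7-C6 is 1.57 Å long (bond order 0.95), N4-C1 is 1.51 Å long (1.00).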